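`C/[N:4]=[CH:8]/[O:3][C:5](=O)CC#N>>C[N:4]([CH:8]=[O:3])[C:5](=O)CC#N`

`C/[N:4]=[CH:8]/[O:3][CH:5]=O>>C[N:4]([CH:8]=[O:3])[CH:5]=O`

Taken from left to right as drawn, the one reaction is a Mumm rearrangement and so is the other.

The single change between the two structures is the group on C5: the cyanomethyl member carries a cyanomethyl group there, and the hydrogen member a hydrogen atom. On the left-hand side of each reaction stands an open chain in which N4, bearing a methyl group, is double-bonded to C8, and C8 is joined through O3 to the carbonyl carbon C5. On the right-hand side stands an isomer with N4 bonded to three carbons: the methyl carbon, C8 and C5, with C8 and C5 each a carbonyl carbon. In both reactions N4-C5 forms and O3-C5 breaks; C8-O3 rises to a double bond and C8-N4 drops to a single bond. The changed group stands on C5 on both sides, an atom whose bonds change. In the cyanomethyl member its methylene carbon is bonded to C5, and its cyano group stands on that methylene carbon, one atom out from C5.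

Lower means more negative or less positive, and a lower member is named only where the two differ by more than 1.0 kcal/mol; for both members the reaction energy is taken between the reactant and the product, each at its lowest located minimum, right-hand side less left-hand side; the reaction energies compared are electronic ones, from the single level B3LYP-D3(BJ)/def2-SVP; in the solvent model no structure is relaxed again: reactants and products stand as optimised in the gas phase. In the gas phase, -20.2 kcal/mol is computed as the reaction energy of the cyanomethyl member, -23.0 kcal/mol as that of the hydrogen member; the difference comes to 2.8 kcal/mol, and the lower value belongs to the hydrogen member. In a conductor-like polarizable continuum model of acetonitrile the cyanomethyl member shows a reaction energy of -22.7 kcal/mol, the hydrogen member one of -24.8 kcal/mol; the difference comes to 2.1 kcal/mol, and the lower value belongs to the hydrogen member. On paper, the hydrogen member's reaction forwards and the cyanomethyl member's backwards add up to an exchange, whose energy is the hydrogen member's reaction energy less the cyanomethyl member's. The cyanomethyl member's reaction energy shifts by -2.5 kcal/mol between the gas phase and the conductor-like model of acetonitrile; the hydrogen member's shifts by -1.8 kcal/mol; with its sign, the difference is -2.8 kcal/mol before and -2.1 kcal/mol after the change, 0.7 kcal/mol apart. In this class, where 136 pairs of 109 reactions are counted, the median shift of a reaction energy is 0.9 kcal/mol in size, the median change of a difference 0.7 kcal/mol; eight in ten differences change by 1.2 kcal/mol or less; a lower member is named in the gas phase in 96 pairs; in the conductor-like model of acetonitrile that member stays lower in 92, gives way in none, and the call is too close in 4; that count includes this pair. On a further pair from this class, the difference in the gas phase is kept as the estimate in the conductor-like model of acetonitrile, with 1.2 kcal/mol either way covering eight cases out of ten; in 92 of the 96 ranked pairs the lower member stays the same; the 0.7 kcal/mol of a difference compares with 0.9 kcal/mol for a reaction energy on its own: larger, though not double; what is measured is the change of medium, not the error of the continuum model. This pair: a change of 0.7 kcal/mol in the difference, within the 1.2 kcal/mol that covers eight pairs in ten; in the gas phase as in the conductor-like model of acetonitrile, the lower reaction energy belongs to the hydrogen member.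

How often such an estimate holds was counted on some computed cases of the class; for further cases it may hold less often.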